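`CO[C:2]1=[C:1](C=O)[C@H:8]2CC[C@@H:7]1[C:5]2=[O:4]>>CO[C:2]1=[CH:7]CC[CH:8]=[C:1]1C=O.[C-:5]#[O+:4]`

`CO[C:2]1=[C:1](c2cccnc2)[C@H:8]2CC[C@@H:7]1[C:5]2=[O:4]>>CO[C:2]1=[CH:7]CC[CH:8]=[C:1]1c1cccnc1.[C-:5]#[O+:4]`

Read from left to right, both reactions drawn here are of one class: each is a cheletropic loss of carbon monoxide from a cyclic ketone to a diene.

One change between the two structures: the group on C1 is a formyl group in the formyl member and a 3-pyridyl ring in the 3-pyridyl member, and every other atom is the same. Each reactant is a bridged bicyclic ketone built on a six-membered carbon ring. Its bridgeheads are C7 and C8. Three links join them: the carbonyl carbon C5 with its oxygen O4, a chain of two methylene carbons, and the pair C1 and C2, drawn with a double bond between them. C1 is bonded to C8, C2 to C7, and C2 carries a methoxy group.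

Now the drawn change, the same for both members. Two bonds break, C8-C5 and C7-C5, and that frees the bridge. No new bond joins atoms that were apart. C8-C1 rises to a double bond, C2-C7 rises to a double bond, and C1-C2 drops to a single bond. C5-O4 is drawn double in the ketone and triple in the carbon monoxide product.

Location of the changed group: C1 is in neither broken bond. It is bonded to C8, which loses its bond to C5, and it is an end of C8-C1 and of C1-C2.

The products are carbon monoxide, from C5 and O4, and a diene with the methoxy group still on C2 and the member's group still on C1. That diene's ring is six-membered, all carbon.

All barriers here are electronic energies in the gas phase; the two barriers have one kind of zero: the reactant at its lowest located minimum; the energies at both levels rest on the geometries optimised at B3LYP-D3(BJ)/def2-SVP; two barriers that lie 1.0 kcal/mol or less apart count as too close to call.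

The formyl member's barrier stands at 35.4 kcal/mol and the 3-pyridyl member's at 37.5 kcal/mol at B3LYP/def2-SVP; the gap is 2.1 kcal/mol, and the lower barrier is the formyl member's.

For the formyl member the barrier at B3LYP-D3(BJ)/def2-SVP is 35.2 kcal/mol, for the 3-pyridyl member it is 36.6 kcal/mol; the gap is 1.4 kcal/mol, and the lower barrier is the formyl member's.

The change from B3LYP/def2-SVP to B3LYP-D3(BJ)/def2-SVP moves the formyl member's barrier by -0.2 kcal/mol and the 3-pyridyl member's by -0.9 kcal/mol: the gap (the 3-pyridyl member's barrier less the formyl member's) goes from +2.1 kcal/mol to +1.4 kcal/mol and so moves by 0.7 kcal/mol.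

Across 320 counted pairs of 264 reactions in this class, the same change of level moves a barrier by 1.0 kcal/mol in the median and a pair's gap by 0.3 kcal/mol, sizes without sign; eight of ten gaps move by 0.6 kcal/mol or less; of the 129 pairs whose gap is called at B3LYP/def2-SVP, the order is kept at B3LYP-D3(BJ)/def2-SVP by 110, turned round by none and too close to call for 19; this pair is among those counted.

With a further pair of the class in view, the gap at B3LYP-D3(BJ)/def2-SVP is usually found within 0.6 kcal/mol of the gap at B3LYP/def2-SVP; a barrier by itself moves by 1.0 kcal/mol in the median, at least twice as far as a gap (0.3 kcal/mol); the 0.6 kcal/mol comes from the spread of the gaps' moves and holds nothing of the error of either level.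

This pair's gap moves by 0.7 kcal/mol, beyond the 0.6 kcal/mol that eight of ten keep; and the order stands: the lower barrier is the formyl member's at B3LYP/def2-SVP and at B3LYP-D3(BJ)/def2-SVP.

How often such an estimate holds was counted on some computed cases of the class; for further cases it may hold less often.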